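What does it cost to carry a silicon atom from one end of an allyl unit to the other in `CC(C)(C)/[CH:4]=[CH:1]/[CH2:8][SiH:7](C)C>>CC(C)(C)[C@H:4]([SiH:7](C)C)[CH:1]=[CH2:8]`? The step drawn here, read from left to right, is a 1,3-silyl shift of an allylsilane. On the left, the silyl group, with its one hydrogen and two methyl groups, is bonded to the methylene carbon C8, while C1 and C4 share a trans double bond. C4 bears a tert-butyl group. On the right, silicon is bonded to C4, which now carries silicon, the tert-butyl group, a hydrogen and C1, and is drawn as a stereocentre. C8 has become the terminal carbon of a new vinyl group. The drawn change is this: Si7-C4 forms and Si7-C8 breaks. In the same step, C1-C4 drops to a single bond and C8-C1 rises to a double bond.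

How close does silicon stand to each end of the allyl unit at the saddle point? The optimised structure has Si7-C4 at 2.36 Å and Si7-C8 at 2.33 Å at the transition state. Beside these distances stand Si7-C8 measuring 1.90 Å at the reactant end of the path and Si7-C4 measuring 1.93 Å at the product end of the path. Distances alone leave open how far each bond has changed, and that question needs a measure: the bond orders are of Wiberg's kind, in the IAO basis and the charges are IAO charges, at B3LYP-D3(BJ)/def2-SVP. The calculation finds a bond order of 0.27 for Si7-C4 at the transition state and a bond order of 0.25 for Si7-C8. Si7-C4 stands at 29% of its change in bond order, and Si7-C8 stands at 74% of its change in bond order. At the transition state, Si7-C4 is less advanced than Si7-C8. The allyl unit itself carries a bond order of 1.27 for C8-C1 at the transition state and a bond order of 1.31 for C1-C4.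

Where between the two ends of the path does this structure lie? The two forming and breaking bonds have made 51% of their change in bond order on average, with a synchronicity of 0.56 at the transition state. This is a central transition state, and along the path the bonds change in one stage.

What happens to the charges on the atoms involved? The silicon atom shows a charge of 0.96 e on Si7 at the reactant end of the path and a charge of 1.05 e on Si7 at the transition state. The receiving carbon shows a charge of -0.15 e on C4 at the reactant end of the path and a charge of -0.27 e on C4 at the transition state.

How high, then, does the path climb? What follows is enthalpy at ωB97M-V/def2-TZVP on geometries from B3LYP-D3(BJ)/def2-SVP in the gas phase wherever nothing else is named, with each barrier counted from the minimum at the reactant end of the path. The calculation gives a 48.4 kcal/mol barrier in enthalpy above the minimum at the reactant end of the path at ωB97M-V/def2-TZVP//B3LYP-D3(BJ)/def2-SVP in the gas phase. And where does the step end? In the calculation, the path closes with a reaction energy in enthalpy between the minima at the two ends of the path at ωB97M-V/def2-TZVP//B3LYP-D3(BJ)/def2-SVP in the gas phase that comes to 4.1 kcal/mol.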